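`Br/[CH:4]=[CH:2]/[CH:8]=[CH2:5].N#CCOC(=O)[CH:1]=[CH2:9]`

Bonds to make: C5-C1 forms and C4-C9 forms. Those are the two new bonds, and none is marked as breaking outright. I write the whole step down as `Br/[CH:4]=[CH:2]/[CH:8]=[CH2:5].N#CCOC(=O)[CH:1]=[CH2:9]>>N#CCOC(=O)[C@@H:1]1[CH2:5][CH:8]=[CH:2][C@H:4](Br)[CH2:9]1`.

Now the partners. The diene is `Br/[CH:4]=[CH:2]/[CH:8]=[CH2:5]`. Bromine stands on C4, and the chain runs C4, C2, C8, C5. The alkene partner is `N#CCOC(=O)[CH:1]=[CH2:9]`. C1 bears the ester group, which ends in a cyanomethyl group, and C9 is the methylene end.

I follow the drawn bonds. C5-C8 drops to a single bond. C2-C4 drops to a single bond. C1-C9 drops to a single bond. C8-C2 rises to a double bond. The product is `N#CCOC(=O)[C@@H:1]1[CH2:5][CH:8]=[CH:2][C@H:4](Br)[CH2:9]1`, a cyclohexene. C1 keeps the ester group and C4 keeps the bromine.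

At the saddle point the reacting atoms form a ring of six atoms. The shape is endo, with the diene s-cis. The saddle point and the minima on both sides were optimised at B3LYP-D3(BJ)/def2-SVP. Every other level is a single point on those structures.

What do I want to know? How high is the barrier at the geometry's own level? How much does it differ when I go to each of the other three levels?

I need a convention before any energy: what follows is electronic energy at B3LYP-D3(BJ)/def2-SVP in the gas phase wherever nothing else is named, with each barrier counted from the separated molecules.

Shifts come before barriers. I keep the functional and change the basis set. Set against B3LYP-D3(BJ)/def2-SVP, B3LYP-D3(BJ)/6-31G(d)//B3LYP-D3(BJ)/def2-SVP moves the barrier, counted from the separated molecules, by 0.5 kcal/mol, which counts as about the same, both in electronic energy in the gas phase. Next basis set. Set against B3LYP-D3(BJ)/def2-SVP, B3LYP-D3(BJ)/def2-TZVP//B3LYP-D3(BJ)/def2-SVP raises the barrier, counted from the separated molecules, by 4.2 kcal/mol, both in electronic energy in the gas phase. Then I return to the starting basis set and take the other functional. Set against B3LYP-D3(BJ)/def2-SVP, ωB97X-D/def2-SVP//B3LYP-D3(BJ)/def2-SVP raises the barrier, counted from the separated molecules, by 4.7 kcal/mol, both in electronic energy in the gas phase.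

Now the barriers themselves, in the same order of levels. The reference point is an 8.0 kcal/mol barrier in electronic energy above the separated molecules at B3LYP-D3(BJ)/def2-SVP in the gas phase. The second entry is a 7.5 kcal/mol barrier in electronic energy above the separated molecules at B3LYP-D3(BJ)/6-31G(d)//B3LYP-D3(BJ)/def2-SVP in the gas phase. The third entry is a 12.2 kcal/mol barrier in electronic energy above the separated molecules at B3LYP-D3(BJ)/def2-TZVP//B3LYP-D3(BJ)/def2-SVP in the gas phase. The fourth entry is a 12.6 kcal/mol barrier in electronic energy above the separated molecules at ωB97X-D/def2-SVP//B3LYP-D3(BJ)/def2-SVP in the gas phase.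

What of the reaction energies? Same order again. For the geometry's own level the computed value is a -49.6 kcal/mol reaction energy in electronic energy between the separate, relaxed molecules of the two sides at B3LYP-D3(BJ)/def2-SVP in the gas phase. Then comes a -49.3 kcal/mol reaction energy in electronic energy between the separate, relaxed molecules of the two sides at B3LYP-D3(BJ)/6-31G(d)//B3LYP-D3(BJ)/def2-SVP in the gas phase. After that I note a -41.5 kcal/mol reaction energy in electronic energy between the separate, relaxed molecules of the two sides at B3LYP-D3(BJ)/def2-TZVP//B3LYP-D3(BJ)/def2-SVP in the gas phase. The list closes with a -55.4 kcal/mol reaction energy in electronic energy between the separate, relaxed molecules of the two sides at ωB97X-D/def2-SVP//B3LYP-D3(BJ)/def2-SVP in the gas phase.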